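`CC(C)(C)C1([S@@H+:3][SiH2-:8])CC1>>CC(C)(C)C1([S:3][SiH3:8])CC1`

`Fc1c(F)c(F)c(C2([S@H+:3][SiH2-:8])CC2)c(F)c1F>>Fc1c(F)c(F)c(C2([S:3][SiH3:8])CC2)c(F)c1F`

Each of the two reactions drawn here, read from left to right, is a shift of a hydrogen from sulfur to silicon in the Lewis adduct of a silylene with a single thiol molecule, the second half of the insertion into the S-H bond, computed in the gas phase.

The single change between the two structures is one group on the cyclopropane carbon: a tert-butyl group in the tert-butyl member, a pentafluorophenyl group in the pentafluorophenyl member. The tert-butyl group is a quaternary carbon bearing three methyl groups. The pentafluorophenyl group is a six-membered carbon ring attached through one ring carbon, with a fluorine atom on each of the other five. The carbon that carries either group belongs to a three-membered ring, whose other two members are methylene groups. In both reactants this ring carbon is bonded to S3, which also holds H3 and Si8 and carries a formal positive charge. Si8 carries a formal negative charge and bears two hydrogen atoms. In both reactions S3-H3 breaks and Si8-H3 forms in the same step, while Si8-S3 is drawn as a single bond on both sides. The changed group stands on neither S3 nor Si8: it sits on the ring carbon next to S3, and the bonds of that carbon stay as drawn. The product of each member is a neutral sulfide, in which S3 is bonded to the ring carbon and to Si8, and Si8 bears three hydrogen atoms, the former H3 among them.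

No lower barrier is named where the two lie within 1.0 kcal/mol; one set of geometries, from B3LYP-D3(BJ)/def2-SVP, serves both kinds of energy, and the harmonic frequencies come from there too; all barriers here come from one level, B3LYP-D3(BJ)/def2-SVP, in the gas phase; the zero of both barriers is the reactant at its lowest located minimum; the zero-point-corrected energy is the electronic energy plus the zero-point energy of the harmonic vibrations. In electronic energy, the tert-butyl member has a barrier of 17.5 kcal/mol and the pentafluorophenyl member one of 15.4 kcal/mol, a gap of 2.1 kcal/mol with the pentafluorophenyl member as the lower. In the zero-point-corrected energy one finds a barrier of 15.2 kcal/mol for the tert-butyl member and of 13.0 kcal/mol for the pentafluorophenyl member; the gap is 2.2 kcal/mol, and the lower barrier is the pentafluorophenyl member's. Going from electronic energy to the zero-point-corrected energy, the barrier of the tert-butyl member moves by -2.3 kcal/mol, that of the pentafluorophenyl member by -2.4 kcal/mol; the gap, the pentafluorophenyl member's barrier less the tert-butyl member's, goes from -2.1 kcal/mol to -2.2 kcal/mol: a move of 0.1 kcal/mol. Among 157 counted pairs that 136 reactions of the class form, the median size of a barrier's move is 2.3 kcal/mol, that of a gap's move 0.1 kcal/mol; 0.2 kcal/mol or less is the move of eight gaps in ten; 58 of the pairs have a gap that is called in electronic energy: in the zero-point-corrected energy the order is kept in 57 of these, turned round in none and too close to call in 1; this pair is among those counted. Should a further pair of this class come up, carry the gap over from electronic energy to the zero-point-corrected energy unchanged and allow 0.2 kcal/mol, which covers eight cases of ten; the barriers themselves move at least twice as far: 2.3 kcal/mol in the median against 0.1 kcal/mol; the 0.2 kcal/mol comes from the spread of the gaps' moves and says nothing of the error of the harmonic treatment. With 0.1 kcal/mol, the move of this pair's gap lies within the allowance of 0.2 kcal/mol; the order of the two holds, with the pentafluorophenyl member the lower in electronic energy as in the zero-point-corrected energy.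

How often such an estimate holds was counted on some computed cases of the class; for further cases it may hold less often.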